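In `Br[c:4]1o[cH:6][cH:8][cH:5]1` the bromine sits on C4, which is bonded to the ring oxygen and to C5; C6 stands on the other side of that oxygen, bonded to C8, and carries a hydrogen. In `FC(F)C[CH:1]=[O:2]` the aldehyde carbon C1 bears a hydrogen, O2 and a methylene group that leads on to a difluoromethyl end. The step as drawn is `Br[c:4]1o[cH:6][cH:8][cH:5]1.FC(F)C[CH:1]=[O:2]>>FC(F)C[C@H:1]1[C@@:4]2(Br)O[C@H:6]([CH:8]=[CH:5]2)[O:2]1`. As drawn, from left to right, this step is a hetero-Diels-Alder reaction of a diene with a heterodienophile. Two bonds form, C4-C1 and C6-O2. C5-C8 rises to a double bond, while C4-C5, C8-C6 and C1-O2 each drop to a single bond.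

The saddle point of this step is exo, and at it the reacting atoms form a ring of six atoms. It and the minima on both sides were optimised at B3LYP-D3(BJ)/def2-SVP; each other level discussed below is a single point on those geometries. Two questions stay open for this one saddle point. How high does the barrier come out at each level, and what sign does the reaction energy take?

The level is B3LYP-D3(BJ)/def2-SVP in the gas phase, the energies are given in electronic energy and a barrier is counted from the separated molecules, unless something else is named. In the calculation, the step has a barrier of 21.1 kcal/mol at B3LYP-D3(BJ)/def2-SVP in the gas phase, in electronic energy, above the separated molecules. A single point on the same structures returns a barrier of 28.5 kcal/mol at B3LYP/def2-SVP//B3LYP-D3(BJ)/def2-SVP in the gas phase, in electronic energy, above the separated molecules. A further one yields a barrier of 18.0 kcal/mol at PBE0-D3(BJ)/def2-SVP//B3LYP-D3(BJ)/def2-SVP in the gas phase, in electronic energy, above the separated molecules. Another single point brings a barrier of 23.9 kcal/mol at M06-2X/def2-TZVP//B3LYP-D3(BJ)/def2-SVP in the gas phase, in electronic energy, above the separated molecules. The series closes with a barrier of 26.2 kcal/mol at ωB97X-D/def2-TZVP//B3LYP-D3(BJ)/def2-SVP in the gas phase, in electronic energy, above the separated molecules.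

Now the two sides of the step. For the step as a whole, the structures give a 1.1 kcal/mol reaction energy at B3LYP-D3(BJ)/def2-SVP in the gas phase, in electronic energy, between the separate, relaxed molecules of the two sides. The first two single points come to an 8.6 kcal/mol reaction energy at B3LYP/def2-SVP//B3LYP-D3(BJ)/def2-SVP in the gas phase, in electronic energy, between the separate, relaxed molecules of the two sides and a -6.2 kcal/mol reaction energy at PBE0-D3(BJ)/def2-SVP//B3LYP-D3(BJ)/def2-SVP in the gas phase, in electronic energy, between the separate, relaxed molecules of the two sides. The remaining two come to a -1.4 kcal/mol reaction energy at M06-2X/def2-TZVP//B3LYP-D3(BJ)/def2-SVP in the gas phase, in electronic energy, between the separate, relaxed molecules of the two sides and a 1.5 kcal/mol reaction energy at ωB97X-D/def2-TZVP//B3LYP-D3(BJ)/def2-SVP in the gas phase, in electronic energy, between the separate, relaxed molecules of the two sides.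

How far does each barrier stand from the one at the geometry's own level? On the dispersion term alone, at B3LYP-D3(BJ)/def2-SVP, in electronic energy, the D3(BJ) dispersion term lowers the barrier, counted from the separated molecules, by 7.4 kcal/mol. Next in the series, set against B3LYP-D3(BJ)/def2-SVP, PBE0-D3(BJ)/def2-SVP//B3LYP-D3(BJ)/def2-SVP lowers the barrier, counted from the separated molecules, by 3.1 kcal/mol; both barriers are in electronic energy in the gas phase. Then, set against B3LYP-D3(BJ)/def2-SVP, M06-2X/def2-TZVP//B3LYP-D3(BJ)/def2-SVP raises the barrier, counted from the separated molecules, by 2.8 kcal/mol; both barriers are in electronic energy in the gas phase. Finally, set against B3LYP-D3(BJ)/def2-SVP, ωB97X-D/def2-TZVP//B3LYP-D3(BJ)/def2-SVP raises the barrier, counted from the separated molecules, by 5.1 kcal/mol; both barriers are in electronic energy in the gas phase.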